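Picture what the forecaster thought on seeing the two structures: this is an acetyl group changing seats inside one molecule. Let us follow that thought, and you can hold it against the drawn reaction as we go, `C[C:6](=O)[N:8](N)[C:1](O)=[O:9]>>C[C:6](=O)[O:9]/[C:1](O)=[N:8]/N`.

What can you read off the drawing yourself? In the reactant `C[C:6](=O)[N:8](N)[C:1](=[O:9])O` the acetyl carbon C6 is bonded to the nitrogen N8, and N8 also carries an amino group and the carbon C1. C1 bears a hydroxyl group and the doubly bonded oxygen O9. In the product `C[C:6](=O)[O:9]/[C:1](O)=[N:8]/N` the acetyl carbon sits on O9. So N8-C6 breaks and C6-O9 forms. In the drawn structures N8-C1 rises to a double bond, and C1-O9 drops to a single bond. Count the atoms that take part: C6, N8, C1, O9. That makes a ring of four atoms at the transition state.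

Now the forecaster's reasoning. A ring this small, the forecaster thought, should leave the forming and breaking bonds without comfortable angles, and the acetyl carbon should have to become roughly tetrahedral while it bridges two atoms that the framework holds close to one another. From that the forecaster expected a costly shift and set the guess for the barrier accordingly. The amino group on N8 and the hydroxyl group on C1 should help a little, the forecaster reasoned, but should leave the cost of the small ring in place.

And where along the path should the saddle point lie? The forecaster thought the reactant, with its nitrogen between two acyl groups, should be the better stabilised of the two molecules, so the transition state should be late. With that went two guesses for the geometry: the forming carbon-oxygen bond should already be fairly short, and the breaking carbon-nitrogen bond should be stretched past its normal length but not yet by much.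

Turn to the calculation, geometry to begin with. The path starts with N8-C6 at 1.41 Å at the reactant end of the path, and it finishes with C6-O9 at 1.40 Å at the product end of the path. Between those two minima the saddle point shows 1.82 Å for C6-O9 and 1.95 Å for N8-C6 at the transition state.

How much bonding is there in those stretched contacts? A word on terms: by bond order is meant the Wiberg bond order in the IAO basis, by charge the IAO charge. On that footing, the bond order of C6-O9 at the transition state, 0.42, and that of N8-C6, 0.38, are about the same. The other two sides of the ring show an N8-C1 bond order of 1.41 at the transition state and a C1-O9 bond order of 1.31. As for progress, the two forming and breaking bonds have made 55% of their change in bond order on average. And along the path the bonds change in one stage.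

Where does the charge sit meanwhile? The nitrogen carries -0.14 e on N8 at the reactant end of the path and then -0.33 e on N8 at the transition state.

Now we come to the energy. Every energy here is counted from the minimum at the reactant end of the path, in electronic energy, in the gas phase, at B3LYP-D3(BJ)/def2-SVP: so every barrier here is meant unless something else is named. For this acetyl shift the level gives a barrier of 46.2 kcal/mol, and next to it a reaction energy of 28.8 kcal/mol between the minima at the two ends of the path at B3LYP-D3(BJ)/def2-SVP.

That leaves the guesses, one at a time. On the energy, the blind forecast of 40.0 kcal/mol for the barrier at B3LYP-D3(BJ)/def2-SVP came out 6.2 kcal/mol too low. On the place of the saddle point, the blind forecast that the transition state would be late does not hold: this is a central transition state. On the new bond, the blind forecast of 1.85 Å for C6-O9 at the transition state came out 0.03 Å too long, which counts as a hit. On the bond that is given up, the forecast of 1.75 Å for N8-C6 came out 0.20 Å too short.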